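Which bonds have to be made and broken in `O=[S:10]1(=O)[CH2:5][CH:3]=[CH:7][C:2](c2ccccc2F)=[CH:9][CH2:8]1>>O=[S:10]=O.Fc1ccccc1/[C:2](=[CH:7]/[CH:3]=[CH2:5])[CH:9]=[CH2:8]`? Read the two sides against each other, and you find that C5-S10 and C8-S10 break. Is any bond made between atoms that were apart? Look again: none is drawn. The remaining changes lie along the carbon chain.

Let's walk around the reactant. S10 carries two oxygens and sits in a seven-membered ring, between the methylene carbons C5 and C8. From C5 the ring runs through C3, C7, C2 and C9 to C8, and the fluorophenyl ring stands on C2. Once sulfur has gone, what do you have left? An open chain of six carbons. C5-C3, C7-C2 and C9-C8 each rise to a double bond, while C3-C7 and C2-C9 each drop to a single bond. The fluorophenyl ring stays on C2.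

As drawn, from left to right, this step is a cheletropic loss of sulfur dioxide from a 2,7-dihydrothiepine 1,1-dioxide to a hexa-1,3,5-triene whose middle double bond is cis along the chain.

You now have the structures, so here is how the energies come about. The saddle point and the minima on both sides were optimised at B3LYP-D3(BJ)/def2-SVP, and each other level is a single point on those geometries. Two questions are open. How high is the barrier at the geometry's own level? And what number does each other level give for this same saddle point?

Before any number, the convention: energies are given in electronic energy at B3LYP-D3(BJ)/def2-SVP in the gas phase, unless something else is named, and a barrier is counted from the reactant at its lowest located minimum. For the geometry's own level, the calculation arrives at a 20.6 kcal/mol barrier in electronic energy above the reactant at its lowest located minimum at B3LYP-D3(BJ)/def2-SVP in the gas phase.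

Now the other levels, one at a time. Begin with the level that shares the geometry's basis set, where you find an 18.9 kcal/mol barrier in electronic energy above the reactant at its lowest located minimum at B3LYP/def2-SVP//B3LYP-D3(BJ)/def2-SVP in the gas phase. Next come two levels that share a basis set with each other. One of them yields a 34.6 kcal/mol barrier in electronic energy above the reactant at its lowest located minimum at PBE0-D3(BJ)/def2-TZVP//B3LYP-D3(BJ)/def2-SVP in the gas phase. The other yields a 37.6 kcal/mol barrier in electronic energy above the reactant at its lowest located minimum at ωB97M-V/def2-TZVP//B3LYP-D3(BJ)/def2-SVP in the gas phase. The remaining level has a basis set of its own, and there you meet a 31.8 kcal/mol barrier in electronic energy above the reactant at its lowest located minimum at ωB97X-D/6-311+G(d,p)//B3LYP-D3(BJ)/def2-SVP in the gas phase.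

What about the two ends of the step, the ring on one side and the triene plus sulfur dioxide on the other? The geometry's own level has a reaction energy of 13.9 kcal/mol in electronic energy between the separate, relaxed molecules of the two sides at B3LYP-D3(BJ)/def2-SVP in the gas phase. Take the levels in the same order, and you read a reaction energy of 5.1 kcal/mol in electronic energy between the separate, relaxed molecules of the two sides at B3LYP/def2-SVP//B3LYP-D3(BJ)/def2-SVP in the gas phase. Then comes a reaction energy of 28.9 kcal/mol in electronic energy between the separate, relaxed molecules of the two sides at PBE0-D3(BJ)/def2-TZVP//B3LYP-D3(BJ)/def2-SVP in the gas phase. Next stands a reaction energy of 21.6 kcal/mol in electronic energy between the separate, relaxed molecules of the two sides at ωB97M-V/def2-TZVP//B3LYP-D3(BJ)/def2-SVP in the gas phase. The list closes with a reaction energy of 16.9 kcal/mol in electronic energy between the separate, relaxed molecules of the two sides at ωB97X-D/6-311+G(d,p)//B3LYP-D3(BJ)/def2-SVP in the gas phase.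

And how far does each barrier lie from the one at the geometry's own level? Go through the levels once again. For the level with the shared basis set, in electronic energy in the gas phase, the change from B3LYP-D3(BJ)/def2-SVP to B3LYP/def2-SVP//B3LYP-D3(BJ)/def2-SVP lowers the barrier, counted from the reactant at its lowest located minimum, by 1.7 kcal/mol. Now the pair. For the one, in electronic energy in the gas phase, the change from B3LYP-D3(BJ)/def2-SVP to PBE0-D3(BJ)/def2-TZVP//B3LYP-D3(BJ)/def2-SVP raises the barrier, counted from the reactant at its lowest located minimum, by 14.0 kcal/mol. For the other, in electronic energy in the gas phase, the change from B3LYP-D3(BJ)/def2-SVP to ωB97M-V/def2-TZVP//B3LYP-D3(BJ)/def2-SVP raises the barrier, counted from the reactant at its lowest located minimum, by 17.0 kcal/mol. And for the level with its own basis set, in electronic energy in the gas phase, the change from B3LYP-D3(BJ)/def2-SVP to ωB97X-D/6-311+G(d,p)//B3LYP-D3(BJ)/def2-SVP raises the barrier, counted from the reactant at its lowest located minimum, by 11.2 kcal/mol.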